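`Fc1cccc([C@:2]23O[C@H:9]([CH:6]=[CH:1]2)[C:3](C(F)(F)F)=[C:8]3C(F)(F)F)c1>>Fc1cccc(-[c:2]2o[cH:9][c:3](C(F)(F)F)[c:8]2C(F)(F)F)c1.[CH:1]#[CH:6]`

`COC(=O)C[C@:2]12O[C@H:9]([CH:6]=[CH:1]1)[C:3](C(F)(F)F)=[C:8]2C(F)(F)F>>COC(=O)C[c:2]1o[cH:9][c:3](C(F)(F)F)[c:8]1C(F)(F)F.[CH:1]#[CH:6]`

Each of the two reactions drawn here, read from left to right, is a retro-Diels-Alder loss of an alkyne from a 7-oxanorbornadiene to a furan.

One change separates the two reactants: the group on C2 is a phenyl ring with a fluorine meta to C2 in the 3-fluorophenyl member, and a methylene carrying a methyl ester in the (methoxycarbonyl)methyl member. The rest of the drawing is shared. Each reactant is a bicycle with bridgeheads C2 and C9, and C9 carries a hydrogen. Three bridges span them: a single oxygen, the pair C1 and C6 joined by a double bond, and the pair C3 and C8 joined by a double bond, with a trifluoromethyl group on each of those two carbons.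

In both members, two bonds break, C2-C1 and C9-C6, and no bond forms between atoms that were unbonded in the reactant. The five-membered ring of the furan holds C2, the oxygen, C9, C3 and C8. In that ring, C2-C8 and C3-C9 are drawn as double bonds and C8-C3 as a single bond. C1 and C6 end up as acetylene, with C6-C1 drawn as a triple bond.

The changed group sits directly on C2, a bridgehead that gives up one of the two breaking bonds, and it stays on C2 in the furan. The products of each member are acetylene and a furan with that group on C2 and trifluoromethyl groups on C8 and C3.

For either member a barrier is the height above the reactant at its lowest located minimum; every barrier below is an electronic energy in the gas phase; each structure is the one optimised at B3LYP-D3(BJ)/def2-SVP, whatever the level of its energy; no lower barrier is named where the two lie within 1.0 kcal/mol.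

At B3LYP-D3(BJ)/def2-SVP the barrier is 34.0 kcal/mol for the 3-fluorophenyl member and 36.2 kcal/mol for the (methoxycarbonyl)methyl member; between the two lies a gap of 2.2 kcal/mol, the 3-fluorophenyl member being the lower.

The 3-fluorophenyl member comes to a barrier of 39.8 kcal/mol at ωB97M-V/def2-TZVP, the (methoxycarbonyl)methyl member to one of 40.9 kcal/mol: the two lie 1.1 kcal/mol apart, and the 3-fluorophenyl member has the lower barrier.

With the change of level the 3-fluorophenyl member's barrier moves by +5.8 kcal/mol and the (methoxycarbonyl)methyl member's by +4.7 kcal/mol; taken as the (methoxycarbonyl)methyl member's barrier less the 3-fluorophenyl member's, the gap is +2.2 kcal/mol at B3LYP-D3(BJ)/def2-SVP and +1.1 kcal/mol at ωB97M-V/def2-TZVP, a move of 1.1 kcal/mol.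

Among 202 counted pairs that 157 reactions of the class form, a gap moves by 0.4 kcal/mol in the median where a barrier moves by 5.6 kcal/mol (sizes alone), and by 0.9 kcal/mol or less in eight pairs of ten; of the 95 pairs whose gap is called at B3LYP-D3(BJ)/def2-SVP, the order is kept at ωB97M-V/def2-TZVP by 73, turned round by none and too close to call for 22; the count holds this pair too.

If a further pair of this class is in question, the gap at ωB97M-V/def2-TZVP is estimated as the gap at B3LYP-D3(BJ)/def2-SVP, plus or minus 0.9 kcal/mol in eight cases of ten; a barrier by itself moves by 5.6 kcal/mol in the median, at least twice as far as a gap (0.4 kcal/mol); these numbers are on the change of level alone, not on how true either level is.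

Worked on this pair: a move of 1.1 kcal/mol, beyond the 0.9 kcal/mol that eight of ten keep; the order of the two holds, with the 3-fluorophenyl member the lower at B3LYP-D3(BJ)/def2-SVP as at ωB97M-V/def2-TZVP.

How often such an estimate holds was counted on some computed cases of the class; for further cases it may hold less often.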